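`CO[CH:8]=[CH2:7].Fc1cc(F)cc([C:2](=[O:9])[O:4][OH:3])c1>>CO[C@H:8]1[CH2:7][O:3]1.Fc1cc(F)cc([C:2]([OH:9])=[O:4])c1`

`FC(F)(F)C(F)(F)[CH:8]=[CH2:7].Fc1cc(F)cc([C:2](=[O:9])[O:4][OH:3])c1>>FC(F)(F)C(F)(F)[C@@H:8]1[CH2:7][O:3]1.Fc1cc(F)cc([C:2]([OH:9])=[O:4])c1`

The two reactions drawn here belong to one class: read from left to right, each is an epoxidation of an alkene by a peracid (the Prilezhaev reaction).

The single change between the two structures is the group on C8: the methoxy member carries a methoxy group there, bonded through its oxygen, and the pentafluoroethyl member carries a pentafluoroethyl group, bonded through its difluorinated carbon. Everything else in the drawings is common to both. The alkene is a terminal one, with C7 as its methylene end and C8 bearing one hydrogen beside the varied group. The partner is a peracid built on a benzene ring with two fluorine substituents. On that ring stands C2, which is doubly bonded to O9 and singly bonded to O4; O4 is bonded to O3, and O3 carries H3.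

In both members, C7-O3 forms and C8-O3 forms, so O3 ends up bonded to both alkene carbons. O3-O4 breaks and O3-H3 breaks, while H3-O9 forms. C7-C8 drops to a single bond, C2-O9 drops to a single bond, and O4-C2 rises to a double bond. The varied group therefore stands directly on a reacting atom, and C7 is the carbon next to it.

One product of each reaction is an epoxide, a three-membered ring of two carbons and one oxygen, which keeps the varied group as its substituent. The other product, identical for both members, is the difluorinated benzoic acid, in which O9 and H3 form the hydroxyl group on C2.

A barrier means, for both members, the height above the separated molecules; the kind of energy and the level stay the same throughout: electronic energy, at B3LYP-D3(BJ)/def2-SVP; the geometries come from the gas phase for both media; gaps of 1.0 kcal/mol or less are left uncalled. In the gas phase the calculation gives 7.9 kcal/mol for the methoxy member and 16.1 kcal/mol for the pentafluoroethyl member; the methoxy member's is the lower by 8.2 kcal/mol. The barriers in a conductor-like polarizable continuum model of acetonitrile are 5.4 kcal/mol for the methoxy member and 14.5 kcal/mol for the pentafluoroethyl member, a gap of 9.1 kcal/mol with the methoxy member as the lower. The methoxy member's barrier moves by -2.5 kcal/mol from the gas phase to the conductor-like model of acetonitrile, the pentafluoroethyl member's by -1.6 kcal/mol; the pentafluoroethyl member's barrier less the methoxy member's makes a gap of +8.2 kcal/mol before the change and of +9.1 kcal/mol after, a move of 0.9 kcal/mol. Across 539 counted pairs of 397 reactions in this class, the median size of a barrier's move is 1.7 kcal/mol, that of a gap's move 0.5 kcal/mol; 1.3 kcal/mol or less is the move of eight gaps in ten; of the 380 pairs whose gap is called in the gas phase, the order in the conductor-like model of acetonitrile is the same in 320, the reverse in 3 and too close to call in 57; this pair is one of those counted. Turning to a further pair of the class, the gap in the gas phase stands for the gap in the conductor-like model of acetonitrile, give or take 1.3 kcal/mol in eight cases of ten; a single barrier is another matter: its median move, 1.7 kcal/mol, is at least twice the gap's, 0.5 kcal/mol; none of these numbers says how accurate the continuum model is. This pair's own move of the gap, 0.9 kcal/mol, lies within the 1.3 kcal/mol that covers eight cases of ten; and the order stands: the lower barrier is the methoxy member's in the gas phase and in the conductor-like model of acetonitrile.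

How often such an estimate holds was counted on some computed cases of the class; for further cases it may hold less often.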